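Three species are drawn on each side of this case: `C1=C[C@H](CCC1)[C@H]([OH:6])[C@]1(NC([C@@H]2CCO[C@@]21C)=O)C(SCCC(=O)OC)=O.[n+:2]1([C:4](C)=O)ccc(N(C)C)cc1.[O-:8]C(C)=O>>[C@H]1(C=CCCC1)[C@H]([O:6][C:4](=O)C)[C@@]1([C@]2(C)[C@@H](CCO2)C(N1)=O)C(SCCC(=O)OC)=O.[OH:8]C(=O)C.CN(c1cc[n:2]cc1)C`. The substrate carries a methyl ester, a thioester and a five-membered lactam ring, and that lactam is fused to a second five-membered ring holding an ether oxygen. Its hydroxyl group is O6-H6, on a carbon that also bears a cyclohexenyl ring and a quaternary ring carbon. In the acetyl dimethylaminopyridinium, the acetyl carbon C4 is bonded to the ring nitrogen N2, which bears the formal positive charge. The acetate bears the formal negative charge on O8. In the products, O6 is bonded to C4 in an acetate ester, O8 carries the former H6 in acetic acid, and N2 is a neutral pyridine nitrogen. O6-C4 forms, H6-O8 forms, C4-N2 breaks and O6-H6 breaks.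

As drawn, the step is an acyl transfer from an acyl pyridinium ion to an alcohol, with a carboxylate taking the proton.

The forecaster was shown the structures, the bonds that change, the method and the questions, and no number. The forecaster reasoned that in the gas phase the acetate should lie against the cation as a tight ion pair. The forecaster argued that the barrier would reflect the cost of reorganising that pair and partly neutralising the charges. The forecaster judged the acyl pyridinium a very strong electrophile with a weak carbon-nitrogen bond, and it reasoned that the dimethylamino-substituted pyridine should be an excellent leaving group. The forecaster thought that a quaternary ring carbon and a cyclohexenyl ring beside the carbinol carbon would raise the barrier. For the transition state, the forecaster reasoned that O6 needed enough nucleophilic character to bond to C4. It concluded that this would require substantial proton transfer to the acetate. The O6-H6 bond should then be clearly stretched, with H6 slightly nearer O6. The forecaster reasoned that C4-N2 should lengthen as C4 pyramidalised, because the main bond-breaking would come after the transition state.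

The neural network potential OrbMol v2 provided the structures and energies. The potential was fitted to ωB97M-V with def2-TZVPD. Every electronic energy includes a correction from a small network taught on similar steps at the potential's target DFT level. On the energies, numbers mean gas-phase electronic energy, measured from the reactant-side minimum; at the start of the path the molecules form a single complex. The computation shows a 19.4 kcal/mol barrier. The blind forecast of 11.0 kcal/mol for the barrier lay 8.4 kcal/mol too low. The step has an energy change of -6.4 kcal/mol from the first minimum to the last, with the products together as one complex. The barrier counts from one conformer and arrangement of the partners, and a lower one is not ruled out.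

Turning to the bonds, the Wiberg bond orders stem from GFN2-xTB. Between the hydroxyl oxygen and the acetyl carbon, the saddle point shows O6-C4 at 1.78 Å in the transition state beside a bond order of 0.52 for O6-C4. The product has an O6-C4 distance of 1.37 Å at the path's product end. On the acetate oxygen, the saddle point shows an H6-O8 separation of 1.02 Å in the transition state beside a bond order of 0.72 for H6-O8. The product has an H6-O8 distance of 0.98 Å at the path's product end.

For the bond to the departing pyridine, the optimised structures give C4-N2 of length 1.45 Å at the reactant end of the path and a C4-N2 distance of 1.59 Å at the saddle point. The guess of 1.65 Å for C4-N2 was 0.06 Å too long. The saddle point also shows a bond order of 0.72 for C4-N2.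

Across the hydroxyl group, the saddle point shows a bond order of 0.12 for O6-H6. For the same bond, the optimised structures give O6-H6 of length 1.01 Å at the path's reactant end and an O6-H6 distance of 1.57 Å at the saddle point. The guess of 1.20 Å for O6-H6 came out 0.37 Å too short. Electronic energies contain no zero-point energy, and a hydrogen moves in this step. At the end of this path the pyridine has left the carbon; a shallow tetrahedral adduct on the way is not ruled out at the reference level.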